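`Fc1c(F)c(F)c([N:5]=[N+:8]=[N-:2])c(F)c1F.C/[CH:1]=[CH:3]\C`

Exam question: how high is the barrier of the step below, when one and the same saddle point can be quoted as several numbers?

The ring of five atoms in which the bonds change runs N5, N8, N2, C3, C1 in the reaction `Fc1c(F)c(F)c([N:5]=[N+:8]=[N-:2])c(F)c1F.C/[CH:1]=[CH:3]\C>>C[C@@H:1]1[N:5](c2c(F)c(F)c(F)c(F)c2F)[N:8]=[N:2][C@@H:3]1C`. The step drawn here, read from left to right, is a 1,3-dipolar cycloaddition of an azide to an alkene. Read from the drawing, N5 carries the pentafluorophenyl ring, and C1 and C3 each carry a methyl group. Two bonds form, N5-C1 and N2-C3, and these close the ring. N5-N8 and C1-C3 each drop to a single bond. How high does the saddle point stand above the separated molecules, and in which kind of energy? How far does each further term move that height, and in which direction?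

A height needs a convention before it means anything: the level is ωB97M-V/def2-TZVP//B3LYP-D3(BJ)/def2-SVP in the gas phase, the energies are given in electronic energy and a barrier is counted from the separated molecules, unless something else is named. From the bare electronic energy, the calculation finds a barrier that comes to 16.7 kcal/mol above the separated molecules, in electronic energy at ωB97M-V/def2-TZVP//B3LYP-D3(BJ)/def2-SVP in the gas phase.

What does the zero-point term do to that height? With it, the step has a barrier that comes to 17.9 kcal/mol above the separated molecules, in electronic energy with zero-point energy at ωB97M-V/def2-TZVP//B3LYP-D3(BJ)/def2-SVP in the gas phase. Going from electronic energy to electronic energy with zero-point energy at B3LYP-D3(BJ)/def2-SVP in the gas phase raises the barrier, counted from the separated molecules, by 1.2 kcal/mol.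

The enthalpy of activation is the difference in enthalpy between the saddle point and the separated molecules. The step in enthalpy shows a barrier that comes to 17.3 kcal/mol above the separated molecules, in enthalpy at ωB97M-V/def2-TZVP//B3LYP-D3(BJ)/def2-SVP in the gas phase. Going from electronic energy to enthalpy at B3LYP-D3(BJ)/def2-SVP in the gas phase moves the barrier, counted from the separated molecules, by 0.6 kcal/mol: the two values count as about the same.

And in free energy? Here the step carries a barrier that comes to 30.4 kcal/mol above the separated molecules, in free energy (harmonic, 1 atm) at ωB97M-V/def2-TZVP//B3LYP-D3(BJ)/def2-SVP in the gas phase. Going from electronic energy to free energy (harmonic, 1 atm) at B3LYP-D3(BJ)/def2-SVP in the gas phase raises the barrier, counted from the separated molecules, by 13.7 kcal/mol.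

The low modes are the next choice. Handled after Grimme, they leave the step with a barrier that comes to 31.2 kcal/mol above the separated molecules, in free energy (low modes after Grimme, 1 atm) at ωB97M-V/def2-TZVP//B3LYP-D3(BJ)/def2-SVP in the gas phase. Going from electronic energy to free energy (low modes after Grimme, 1 atm) at B3LYP-D3(BJ)/def2-SVP in the gas phase raises the barrier, counted from the separated molecules, by 14.5 kcal/mol.

What remains is the standard state. With harmonic modes, the step then carries a barrier that comes to 28.5 kcal/mol above the separated molecules, in free energy (harmonic, 1 M) at ωB97M-V/def2-TZVP//B3LYP-D3(BJ)/def2-SVP in the gas phase. Going from electronic energy to free energy (harmonic, 1 M) at B3LYP-D3(BJ)/def2-SVP in the gas phase raises the barrier, counted from the separated molecules, by 11.8 kcal/mol. With the low modes after Grimme, it carries a barrier that comes to 29.4 kcal/mol above the separated molecules, in free energy (low modes after Grimme, 1 M) at ωB97M-V/def2-TZVP//B3LYP-D3(BJ)/def2-SVP in the gas phase. Going from electronic energy to free energy (low modes after Grimme, 1 M) at B3LYP-D3(BJ)/def2-SVP in the gas phase raises the barrier, counted from the separated molecules, by 12.7 kcal/mol.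

Where does the step lead? The path ends with a -19.3 kcal/mol reaction energy between the minima at the two ends of the path, in electronic energy at B3LYP-D3(BJ)/def2-SVP in the gas phase. The step also has a -26.2 kcal/mol reaction energy between the minima at the two ends of the path, in electronic energy at ωB97M-V/def2-TZVP//B3LYP-D3(BJ)/def2-SVP in the gas phase.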